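`C[S:8]Cc1ccco1.C=C[CH2:2][Cl:7]`

Start with what sits on the two reacting atoms. The sulfur S8 carries a methyl group and a methylene that ties it to a furan ring, a five-membered ring with one oxygen. The carbon C2 carries the chlorine Cl7 and stands next to a carbon-carbon double bond. The reaction as drawn is `C[S:8]Cc1ccco1.C=C[CH2:2][Cl:7]>>C=C[CH2:2][S@@+:8](C)Cc1ccco1.[Cl-:7]`. The step drawn here, read from left to right, is a bimolecular alkylation of a sulfide by an alkyl halide to a sulfonium salt. S8-C2 forms and C2-Cl7 breaks, and the sulfur ends up with three carbons and a positive charge, while the chlorine leaves as chloride. The furan ring and the methyl group stay as drawn on both sides.

The forecaster judged that one motion should do both jobs through a single transition state. The forecaster reasoned that the double bond next to C2 should lower the barrier through conjugation. It reasoned that making charge from a neutral pair should cost energy, and that the polar medium should ease the separation. The forecaster expected the barrier to come from the balance of these effects. It argued that a transition state building up charge should look like the product and lie late. The forecaster pictured sulfur as a large and diffuse atom that should bond at long range, so that S8-C2 would change before C2-Cl7.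

Now to the calculation, starting with its conventions. Bond orders are Wiberg bond orders in the IAO basis. Unless something else is named, an energy here is an electronic energy at B3LYP-D3(BJ)/ma-def2-SVP (with p functions on hydrogen) in a conductor-like polarizable continuum model of acetonitrile, and a barrier is counted from the complex of the two partners; the geometries were optimised in that medium too. The blind forecast that the path would run in one stage holds: the path runs in one stage.

Where does the transition state lie? The transition state lies at 45% of the stretch of the path in which the bonds change. On its position, the blind forecast that the transition state would be late does not hold: the two forming and breaking bonds have made 47% of their change in bond order at the transition state, on average: by that measure (under 40% early, over 60% late) it is central; where it lies on the way, in per cent of the stretch, is another measure.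

How high is the barrier? The calculation gives a 22.2 kcal/mol barrier in electronic energy above the complex of the two partners at ωB97M-V/def2-TZVP//B3LYP-D3(BJ)/ma-def2-SVP (with p functions on hydrogen) in a conductor-like polarizable continuum model of acetonitrile. The path's own figure is an 11.9 kcal/mol barrier in electronic energy above the complex of the two partners at B3LYP-D3(BJ)/ma-def2-SVP (with p functions on hydrogen) in a conductor-like polarizable continuum model of acetonitrile. The blind forecast of 20.0 kcal/mol for the barrier in electronic energy above the complex of the two partners at B3LYP-D3(BJ)/ma-def2-SVP (with p functions on hydrogen) in a conductor-like polarizable continuum model of acetonitrile lies 8.1 kcal/mol over the calculated value.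

Turn to the two bonds at C2. 49% into the stretch of the path in which the bonds change, the electronic energy at B3LYP-D3(BJ)/ma-def2-SVP (with p functions on hydrogen) in a conductor-like polarizable continuum model of acetonitrile stands at 11.8 kcal/mol above the complex of the two partners; S8-C2 is 2.56 Å long (bond order 0.35), C2-Cl7 is 2.52 Å long (0.32).

Where along the stretch does each bond reach the middle of its change? S8-C2 reaches half of its change at 60% of the stretch of the path in which the bonds change, and C2-Cl7 reaches half of its change at 37% of that stretch. As for the sequence, the blind forecast that S8-C2 would change before C2-Cl7 along the path has the numbers leaning against it: they put C2-Cl7 ahead, though not by enough on every measure for a firm call.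

Now S8 and Cl7 once more. 96% into the stretch of the path in which the bonds change, the electronic energy at B3LYP-D3(BJ)/ma-def2-SVP (with p functions on hydrogen) in a conductor-like polarizable continuum model of acetonitrile stands at 0.2 kcal/mol above the complex of the two partners; S8-C2 is 2.01 Å long (bond order 0.84), C2-Cl7 is 3.00 Å long (0.04). The point at 96% of that stretch is not the path's end: its energy stands 7.6 kcal/mol above the minimum at the product end of the path. The step has a reaction energy of -7.4 kcal/mol in electronic energy between the minima at the two ends of the path at B3LYP-D3(BJ)/ma-def2-SVP (with p functions on hydrogen) in a conductor-like polarizable continuum model of acetonitrile.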